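The case discussed here pairs a sulfide with a peracid. In `COC(=O)CCC[S:6]C`, S6 carries a methyl group on one side and, on the other, a chain of three methylene groups that ends in a methyl ester. In `C[C:4](=[O:7])[O:3][OH:9]`, O9 is the terminal peroxide oxygen: it bears H9 and is joined to O3. O3 sits on the acyl carbon C4, which also carries a methyl group and the carbonyl oxygen O7. The step as drawn is `COC(=O)CCC[S:6]C.C[C:4](=[O:7])[O:3][OH:9]>>COC(=O)CCC[S@:6](C)=[O:9].C[C:4]([OH:7])=[O:3]`. S6-O9 and H9-O7 form, and O9-H9 and O9-O3 break. On the acyl side, C4-O7 drops to a single bond and O3-C4 rises to a double bond.

The step drawn here, read from left to right, is an oxidation of a sulfide or thiophene at sulfur by a peracid. The barrier is computed for the neutral sulfide and the neutral peracid in the gas phase, so it gives no rate, and this step alone does not show how a sulfide compares with its sulfoxide.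

The forecaster judged that the remote ester would withdraw only weakly through the chain, and that the sulfur would remain a good, soft nucleophile. The forecaster thought that the methyl group on the acyl carbon would leave O9 moderately electrophilic. The forecaster inferred a barrier from these two judgements. The forecaster reasoned that sulfur approaching O9 would drive the step. With a lengthening oxygen-oxygen bond, the forecaster thought, O9 should become more basic (a mistake, since O9-H9 becomes more acidic as sulfur bonds to O9) and O7 a stronger acceptor, and only then should H9 move. The forecaster concluded that S6-O9 would change before O9-H9. The forecaster argued that a strongly exothermic step should have an early transition state. The forecaster concluded that a proton shift finishing beyond the saddle with no separate barrier would give a path in two stages through one transition state.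

What follows is electronic energy at B3LYP-D3(BJ)/def2-SVP in the gas phase, with each barrier counted from the complex of the two partners, wherever nothing else is named. By bond order is meant the Wiberg bond order in the IAO basis, by charge the IAO charge.

The contacts to look at are those around O9, namely S6-O9, O9-H9 and O9-O3, along with H9-O7. Once 3% of the stretch of the path in which the bonds change lies behind, the electronic energy at B3LYP-D3(BJ)/def2-SVP in the gas phase has come to 7.8 kcal/mol above the complex of the two partners; S6-O9 measures 2.51 Å (bond order 0.12), H9-O7 measures 1.80 Å (0.09), O9-H9 measures 0.99 Å (0.76), O9-O3 measures 1.51 Å (0.86).

How high does the path go at its transition state? The calculation gives a 20.3 kcal/mol barrier in electronic energy above the complex of the two partners at ωB97M-V/def2-TZVP//B3LYP-D3(BJ)/def2-SVP in the gas phase. The path itself carries an 11.8 kcal/mol barrier in electronic energy above the complex of the two partners at B3LYP-D3(BJ)/def2-SVP in the gas phase. The blind forecast of 14.0 kcal/mol for the barrier in electronic energy above the complex of the two partners at B3LYP-D3(BJ)/def2-SVP in the gas phase lies 2.2 kcal/mol over the calculated value.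

Where on the stretch of changing bonds does the transition state lie? The transition state comes at 33% of the stretch of the path in which the bonds change. The blind forecast that the transition state would be early holds: the four forming and breaking bonds have made 24% of their change in bond order at the transition state, on average: by that measure (under 40% early, over 60% late) it is early; where it lies on the way, in per cent of the stretch, is another measure.

Do the bonds change together or one after the other? The blind forecast that S6-O9 would change before O9-H9 along the path holds: along the path O9-H9 lags behind S6-O9. S6-O9 reaches half of its change at 48% of the stretch of the path in which the bonds change, and O9-H9 reaches half of its change at 90% of that stretch. Along the path O9-O3 changes before O9-H9, and along the path H9-O7 and O9-H9 change together.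

Now the shape of the path. The blind forecast that the path would run in two stages does not hold: the path has a single stage.

The same four bonds, S6-O9, H9-O7, O9-H9 and O9-O3, can be read once more at the close of the stretch. Once 100% of the stretch of the path in which the bonds change lies behind, the electronic energy at B3LYP-D3(BJ)/def2-SVP in the gas phase has come to 21.8 kcal/mol below the complex of the two partners; S6-O9 measures 1.61 Å (bond order 1.07), H9-O7 measures 1.06 Å (0.64), O9-H9 measures 1.53 Å (0.21), O9-O3 measures 2.36 Å (0.02). The path goes on beyond the point at 100% of that stretch: the energy there is still 19.3 kcal/mol above the minimum at the product end of the path. The step as a whole has a reaction energy that comes to -41.1 kcal/mol in electronic energy between the minima at the two ends of the path at B3LYP-D3(BJ)/def2-SVP in the gas phase. A basis as small as def2-SVP describes oxidised sulfur poorly. For steps of this kind the more reliable ωB97M-V/def2-TZVP puts the reaction energy about 10 kcal/mol lower than B3LYP-D3(BJ)/def2-SVP does, which would make it about -51 kcal/mol for this step.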